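As drawn, the reacting nitrogen carries an allyl group and the substituted end of the reacting alkyne carries a hydroxymethyl group: `C=CC[N+:6](=[CH2:1])[O-:7].OC[C:4]#[CH:8]>>C=CC[N:6]1[CH2:1][CH:8]=[C:4](CO)[O:7]1`. As drawn, from left to right, this step is a 1,3-dipolar cycloaddition of a nitrone to an alkyne.

One partner, `C=CC[N+:6](=[CH2:1])[O-:7]`, is the nitrone. Its nitrogen N6 bears a formal positive charge and three substituents: the allyl group through a single bond, the methylene carbon C1 through a double bond, and the oxygen O7 through a single bond. O7 bears the formal negative charge, and C1 carries two hydrogens. One methylene carbon separates N6 from the carbon-carbon double bond of the allyl group. The other partner, `OC[C:4]#[CH:8]`, is a terminal alkyne whose triple bond joins C4 and C8. C8 carries one hydrogen, and C4 carries the hydroxymethyl group.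

The nitrone reacts at its two ends, C1 and O7, with N6 between them, and the alkyne reacts at C4 and C8. Two bonds form: C1-C8 joins the methylene end of the nitrone to the hydrogen-bearing alkyne carbon, and O7-C4 joins the oxygen to the carbon with the hydroxymethyl group. In the same step, C1-N6 drops to a single bond and C8-C4 drops from a triple to a double bond. The double bond of the allyl group and the hydroxyl group stand outside the bonds that change.

The product, `C=CC[N:6]1[CH2:1][CH:8]=[C:4](CO)[O:7]1`, holds a new ring of five atoms: N6, C1, C8, C4 and O7. It carries no formal charge. C1 is now a ring methylene carbon, C8 keeps its hydrogen, and C4 bears O7 and the hydroxymethyl group.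

On geometries from B3LYP-D3(BJ)/def2-SVP throughout: electronic energies in the gas phase, with barriers from the complex of the two partners. The two molecules first bind to a complex that lies 15.8 kcal/mol below them at B3LYP-D3(BJ)/def2-SVP; the saddle point lies above that complex and 0.8 kcal/mol below the separated molecules: hence the barriers here count from the complex. The depth of the complex is no sharp number here: in a double-zeta basis close partners borrow each other's basis functions, and that lowers both the complex and the transition state by a few kcal/mol against the separated molecules. At B3LYP-D3(BJ)/def2-SVP this step's barrier is 15.0 kcal/mol, at ωB97M-V/def2-TZVP 18.6 kcal/mol: a move by +3.6 kcal/mol. For that change the class's median is +2.4 kcal/mol over 230 steps computed alike; eight of ten lie between +0.8 kcal/mol and +3.4 kcal/mol; this step lies over the upper end of that span. A next step of this class computed alike: its barrier at B3LYP-D3(BJ)/def2-SVP plus the class's median, give or take 1.6 kcal/mol, is what to expect at ωB97M-V/def2-TZVP: it held in eight of ten or more of these steps. This step's own sum, 17.4 kcal/mol, misses its barrier at ωB97M-V/def2-TZVP by 1.2 kcal/mol: within the allowance; that allowance is the span's longer side: a step can lie beyond the nearer end of the span and within the allowance; without the median added the miss is 3.6 kcal/mol; this step is one of the 230 steps counted.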